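One end of this chain carries a cyclopentyl ring and the other end is a plain methylene: `C1CCC(/[CH:2]=[CH:5]/[CH:1]=[CH:6]\[CH:9]=[CH2:8])C1>>C1CCC([C@H:2]2[CH2:8][CH:9]=[CH:6][CH:1]=[CH:5]2)C1`. As drawn, from left to right, this step is a 6 pi electrocyclic ring closure.

The reactant is an open chain of six carbons, running C2, C5, C1, C6, C9, C8. Double bonds sit at C5-C2, C6-C1 and C8-C9, and the single bonds between them are C1-C5 and C9-C6. C2 bears the cyclopentyl ring and one hydrogen. C8 bears two hydrogens. The four inner carbons, C5, C1, C6 and C9, bear one hydrogen each and nothing else. The cyclopentyl ring is therefore the one group on the chain beyond hydrogen, and it stands directly on C2, one of the two chain ends. It is all saturated carbon and holds no heteroatom. The double bond C6-C1 in the middle of the chain is drawn cis, with C5 and C9 on the same side of it. The double bond C5-C2 is drawn trans, with the cyclopentyl ring and C1 on opposite sides.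

One new bond forms, C8-C2, and it joins the two ends of the chain. C8-C9 drops to a single bond, and so do C6-C1 and C5-C2. C9-C6 rises to a double bond, and C1-C5 rises to a double bond.

What is new in the product `[CH:6]1=[CH:9][CH2:8][C@H:2](C2CCCC2)[CH:5]=[CH:1]1` is a six-membered carbon ring holding two double bonds. C2 is now a saturated ring carbon and a stereocentre as drawn, bearing hydrogen and the cyclopentyl ring, and C8 is a ring methylene.

Electronic energies in the gas phase, barriers from the reactant at its lowest located minimum; both levels on geometries from B3LYP-D3(BJ)/def2-SVP.

Between B3LYP/def2-SVP and B3LYP-D3(BJ)/def2-SVP this step's barrier moves by -3.5 kcal/mol: from 32.1 kcal/mol to 28.6 kcal/mol.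

In its class, 171 steps computed alike, the same change comes to -1.5 kcal/mol in the median and to between -3.3 kcal/mol and -1.0 kcal/mol in eight of ten: this step lies under the lower end of that span.

Add the class's median to a barrier at B3LYP/def2-SVP: in eight of ten or more of these steps the sum lay within 1.8 kcal/mol of the barrier at B3LYP-D3(BJ)/def2-SVP; on a next step of the class allow for as much.

For this step the sum is 30.6 kcal/mol and the barrier at B3LYP-D3(BJ)/def2-SVP 28.6 kcal/mol: 2.0 kcal/mol apart, outside the allowance.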